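`COc1ccccc1[C+]([CH:3]=[CH2:5])[CH:1]=[CH2:6]>>COc1ccccc1C1=[CH:1][CH2:6][CH2:5][CH+:3]1`

`c1cc([C+]([CH:3]=[CH2:5])[CH:1]=[CH2:6])co1>>c1cc(C2=[CH:1][CH2:6][CH2:5][CH+:3]2)co1`

One class holds both reactions shown: taken from left to right as drawn, either one is a 4 pi electrocyclic ring closure of a pentadienyl cation.

One group is exchanged between the two reactions: the ring on the central carbon, a 2-methoxyphenyl ring in the 2-methoxyphenyl member and a 3-furyl ring in the 3-furyl member. On each left-hand side, that central carbon carries the formal positive charge and two open vinyl arms, one with a double bond between C1 and C6, the other with a double bond between C3 and C5. Each right-hand side is a five-membered carbon ring with a formal positive charge. The new bond is C5-C6, and it closes that ring. C5-C3 drops to a single bond, and so does C1-C6. The central carbon now has its double bond to C1, and the formal positive charge stands on C3. The changed group sits on the central carbon on both sides. Between that carbon and each end of the new bond lies one atom, C3 on one way round and C1 on the other. The 2-methoxyphenyl ring has its methoxy group on the ring carbon next to the point of attachment; the 3-furyl ring is joined through a carbon one atom away from its ring oxygen.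

A difference of 1.0 kcal/mol or less is too close to call; above that, the lower reaction energy is the more negative or less positive one; reactants and products keep the structures optimised at B3LYP-D3(BJ)/def2-SVP, where their harmonic frequencies are computed as well; right-hand side less left-hand side, taken between the reactant and the product, each at its lowest located minimum: that is either member's reaction energy; only the kind of energy changes; level and medium stay B3LYP-D3(BJ)/def2-SVP and the gas phase; zero-point correction means adding, for each molecule, the energy that its harmonic vibrations keep at absolute zero.

The 2-methoxyphenyl member has a reaction energy of -8.6 kcal/mol in electronic energy, the 3-furyl member one of -7.4 kcal/mol; the 2-methoxyphenyl member's reaction energy is the lower of the two, by 1.2 kcal/mol.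

Taken in the zero-point-corrected energy, the reaction energy is -8.4 kcal/mol in the 2-methoxyphenyl member's case and -7.1 kcal/mol in the 3-furyl member's; the difference comes to 1.3 kcal/mol, and the lower value belongs to the 2-methoxyphenyl member.

The difference, the 3-furyl member's reaction energy less the 2-methoxyphenyl member's, is what a formal exchange would cost or give: the 3-furyl member's reaction forwards together with the 2-methoxyphenyl member's backwards.

As the kind of energy changes, the 2-methoxyphenyl member's reaction energy shifts by +0.2 kcal/mol, the 3-furyl member's by +0.3 kcal/mol; with its sign, the difference is +1.2 kcal/mol before and +1.3 kcal/mol after the change, 0.1 kcal/mol apart.

For 46 counted pairs from 33 reactions of the class, signs aside, the median is 0.6 kcal/mol for a reaction energy's shift and 0.3 kcal/mol for a difference's change, and 0.4 kcal/mol bounds the change in eight pairs out of ten; of 44 pairs with a lower member in electronic energy, that member is still the lower in the zero-point-corrected energy in 44, the other one in none, and the call is too close in none; this pair was itself counted for the class.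

If a pair is a new one of this class, the difference in electronic energy serves as the estimate in the zero-point-corrected energy, to within 0.4 kcal/mol eight times out of ten; in 44 of the 44 ranked pairs the lower member stays the same; one reaction energy alone shifts by 0.6 kcal/mol in the median, at least double the 0.3 kcal/mol of a difference; the counts compare one setting with the other and give no verdict on the harmonic treatment.

In this pair the difference changes by 0.1 kcal/mol, within the rule's 0.4 kcal/mol; and the 2-methoxyphenyl member keeps the lower reaction energy from electronic energy to the zero-point-corrected energy.

How often such an estimate holds was counted on some computed cases of the class; for further cases it may hold less often.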